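Bonds to make and break, by their labels, in this reaction: `[H]/N=[CH:3]/[N:6]=[C:1](/N)C(N)O>>N=[C:3]=[N:6][CH:1](N)C(N)O`. The bonds that change in this step: a carbon-hydrogen bond forms, a carbon-hydrogen bond breaks, a carbon-nitrogen single bond becomes a double bond and a carbon-nitrogen double bond becomes a single bond; the members of its class, steps that start from one molecule, drawn from two public data sets and recomputed here, share this pattern. The sorting looks at the changing bonds and at which of them share an atom, at nothing beyond in the molecule; the members hold up to 8 non-hydrogen atoms.

The bond to make is C1-H3, and the bond to break is C3-H3. H3 belongs to C3 in the reactant and to C1 in the product, and N6 lies between these two carbons. The reactant is an open chain with two carbon-nitrogen double bonds, and it has no ring and no formal charge on any atom. C3 carries H3, a single bond to N6 and a double bond to a terminal nitrogen that bears one hydrogen. C1 carries a double bond to N6, an amino group and a side carbon. That side carbon bears an amino group, a hydroxyl group and a hydrogen. C3-N6 rises to a double bond, and C1-N6 drops to a single bond. At the saddle point C1, N6, C3 and H3 form a ring of four atoms. The product is a carbodiimide: C3 now bears no hydrogen and two double bonds to nitrogen, while C1 is a saturated carbon with the former H3 as its new substituent, beside N6, the amino group and the side carbon.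

The two barriers told here count from the minimum at the reactant end of the path; in this class one molecule passes through the saddle point; all at B3LYP-D3(BJ)/def2-SVP, geometries and harmonic frequencies too, as an ideal gas at 298.15 K and 1 atm. Zero-point energy, thermal enthalpy and entropy all change on the way up; the first two changes, and minus the temperature times the third, make the electronic barrier a free energy of activation. For this step the calculation gives 69.1 kcal/mol in electronic energy and 65.1 kcal/mol in free energy: its correction is -4.0 kcal/mol. 46 steps counted for the class: a median correction of -3.7 kcal/mol, four in five between -4.7 kcal/mol and -2.5 kcal/mol; this step's correction lies inside that range. To estimate a further step of this class, take 3.7 kcal/mol off its electronic barrier and expect to be within 1.2 kcal/mol, as for at least four in five counted steps. Here: 65.4 kcal/mol with the median correction, 65.1 kcal/mol by the calculation: 0.3 kcal/mol apart, inside the margin.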